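`CCC[C@H:8]([CH3:5])[O:7][C:9](SC)=[S:4]`

Three bonds are made or broken outright, H5-S4, H5-C5 and C8-O7, in this reaction: `CCC[C@H:8]([CH3:5])[O:7][C:9](SC)=[S:4]>>CCC[CH:8]=[CH2:5].CS[C:9](=[O:7])[SH:4]`. The step drawn here, read from left to right, is a Chugaev elimination.

What are you looking at on the left? The single reactant, `CCC[C@H:8]([CH3:5])[O:7][C:9](SC)=[S:4]`, is a xanthate ester. Start at C8: it carries a propyl group, one hydrogen, the methyl carbon C5 and the oxygen O7, and as drawn it is a stereocentre. O7 is bonded to C9, the thiocarbonyl carbon. C9 has a double bond to the sulfur S4 and a single bond to the sulfur of a methylthio group.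

Which hydrogen is H5? It is one of the three hydrogens on C5. The other two stay on C5, and the hydrogen on C8 stays on C8. The propyl group and the methylthio group take no part in any bond change.

What has to happen at the reacting atoms? H5-S4 forms and H5-C5 breaks. C8-O7 breaks, and C5-C8 rises to a double bond. O7 stays on C9: O7-C9 rises to a double bond, and C9-S4 drops to a single bond.

How many atoms are in play? Count them around: H5 to C5, C5 to C8, C8 to O7, O7 to C9, C9 to S4, and S4 back to H5. At the saddle point these reacting atoms form a ring of six atoms.

One molecule becomes two. The first product, `CCC[CH:8]=[CH2:5]`, is a pentene with its new double bond at the end of the chain, and C8 is no stereocentre any more. The second, `CS[C:9](=[O:7])[SH:4]`, has a new carbonyl group at C9 and a new thiol group at S4, and it keeps the methylthio group.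

Both barriers count from the reactant at its lowest located minimum, at B3LYP-D3(BJ)/def2-SVP, with geometries and harmonic frequencies of that level, as an ideal gas at 298.15 K and 1 atm; in this class one molecule passes through the saddle point. From electronic to Gibbs free energy a barrier adds three changes: zero-point energy, thermal enthalpy, and entropy times minus the temperature. 37.1 kcal/mol in electronic energy, 32.0 kcal/mol in free energy: a correction of -5.1 kcal/mol. One molecule keeps its translation and nearly all its rotation: the entropy term alone comes to -1.2 kcal/mol. 109 reactions of the class are counted: their median correction is -4.8 kcal/mol, and four of five run from -5.9 kcal/mol to -3.2 kcal/mol; here it lies inside that range. For a further reaction of the class: its electronic barrier less 4.8 kcal/mol, margin 1.6 kcal/mol: enough in at least four of five counted reactions. 37.1 kcal/mol less 4.8 kcal/mol leaves 32.3 kcal/mol; computed: 32.0 kcal/mol; the gap, 0.3 kcal/mol, lies inside the margin.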